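Look at what sits on the reacting atoms in `COC(=O)[N-:6]/[N+:7](C)=[N:4]/C.COC(=O)[CH:5]=[CH2:9]>>COC(=O)[N:6]1[N:7](C)[N:4](C)[CH2:9][C@@H:5]1C(=O)OC`. N6 carries the negative charge and an ester group. N7 is the central nitrogen, with the positive charge and a methyl group, and N4 at the other end has a methyl group as well. On the alkene, C5 bears an ester group and C9 is the methylene end. What must change? Two bonds form, N4-C9 and N6-C5. N4-N7 drops to a single bond, and C9-C5 drops to a single bond. The product is drawn with a five-membered ring: three nitrogens in a row and two carbons.

The step drawn here, read from left to right, is a 1,3-dipolar cycloaddition of an azimine to an alkene.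

What would you expect from those structures alone? The forecaster reasoned that the ester group on N6 would spread the negative charge and temper the nucleophilic character of the dipole. It argued that the ester group on C5 would lower the acceptor orbital of the alkene. Together these should give a barrier above that of the most reactive dipoles and below that of an unactivated alkene. The forecaster expected two strong new bonds to replace one carbon-carbon pi bond and the weak dipolar pi system. It thought that the three adjacent nitrogens with their lone pairs would erode some of that gain. It thought that the ester group would partly lose its conjugation with N6. The reaction energy should be clearly negative and should stay less so than for carbon-rich dipoles.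

How high is the barrier, then? Keep one convention in mind: energies are given in electronic energy at ωB97M-V/def2-TZVP//B3LYP-D3(BJ)/def2-SVP in the gas phase, unless something else is named, and a barrier is counted from the separated molecules. The path computed for this step runs through the exo saddle point. For this saddle point the calculation finds a barrier in electronic energy above the separated molecules at ωB97M-V/def2-TZVP//B3LYP-D3(BJ)/def2-SVP in the gas phase that comes to 10.7 kcal/mol. The blind forecast of 14.0 kcal/mol for the barrier in electronic energy above the separated molecules at ωB97M-V/def2-TZVP//B3LYP-D3(BJ)/def2-SVP in the gas phase lies 3.3 kcal/mol over the calculated value.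

Now keep the geometries and change the method. What do you get? On the geometries optimised at B3LYP-D3(BJ)/def2-SVP, the saddle point's and those of the minima on both sides, the barrier in electronic energy above the separated molecules in the gas phase comes to 3.1 kcal/mol at B3LYP-D3(BJ)/def2-SVP, 6.2 kcal/mol at M06-2X/6-31G(d), 7.3 kcal/mol at PBE0-D3(BJ)/def2-TZVP, 6.2 kcal/mol at ωB97X-D/def2-SVP and 10.7 kcal/mol at ωB97M-V/def2-TZVP.

Compare each of these with the geometry's own level. Set against B3LYP-D3(BJ)/def2-SVP, M06-2X/6-31G(d)//B3LYP-D3(BJ)/def2-SVP raises the barrier, counted from the separated molecules, by 3.1 kcal/mol, both in electronic energy in the gas phase. Take the next one: set against B3LYP-D3(BJ)/def2-SVP, PBE0-D3(BJ)/def2-TZVP//B3LYP-D3(BJ)/def2-SVP raises the barrier, counted from the separated molecules, by 4.2 kcal/mol, both in electronic energy in the gas phase. And the third: set against B3LYP-D3(BJ)/def2-SVP, ωB97X-D/def2-SVP//B3LYP-D3(BJ)/def2-SVP raises the barrier, counted from the separated molecules, by 3.1 kcal/mol, both in electronic energy in the gas phase.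

What happens when you put a continuum around the molecules? Going from the gas phase to a conductor-like polarizable continuum model of acetonitrile at B3LYP-D3(BJ)/def2-SVP, in electronic energy, raises the barrier, counted from the separated molecules, by 3.0 kcal/mol. With the second model of that solvent, going from the gas phase to the SMD (solvation model based on density) continuum model of acetonitrile at B3LYP-D3(BJ)/def2-SVP, in electronic energy, raises the barrier, counted from the separated molecules, by 2.1 kcal/mol. Now change the solvent: going from the gas phase to a conductor-like polarizable continuum model of toluene at B3LYP-D3(BJ)/def2-SVP, in electronic energy, raises the barrier, counted from the separated molecules, by 1.7 kcal/mol. Its second model completes the set: going from the gas phase to the SMD (solvation model based on density) continuum model of toluene at B3LYP-D3(BJ)/def2-SVP, in electronic energy, moves the barrier, counted from the separated molecules, by 0.8 kcal/mol, which counts as about the same.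

Where does the step lead? The step has a reaction energy of -23.6 kcal/mol in electronic energy between the minima at the two ends of the path at B3LYP-D3(BJ)/def2-SVP in the gas phase. It also has a reaction energy of -28.8 kcal/mol in electronic energy between the minima at the two ends of the path at ωB97M-V/def2-TZVP//B3LYP-D3(BJ)/def2-SVP in the gas phase. The calculation adds a reaction energy of -48.6 kcal/mol in electronic energy between the separate, relaxed molecules of the two sides at ωB97M-V/def2-TZVP//B3LYP-D3(BJ)/def2-SVP in the gas phase. The blind forecast of -32.0 kcal/mol for the reaction energy in electronic energy between the separate, relaxed molecules of the two sides at ωB97M-V/def2-TZVP//B3LYP-D3(BJ)/def2-SVP in the gas phase lies 16.6 kcal/mol over the calculated value.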